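`Fc1ccc([C:5]#[N+:3][O-:8])cc1.FC(F)(F)[C:9]#[CH:2]>>Fc1ccc(-[c:5]2[n:3][o:8][cH:2][c:9]2C(F)(F)F)cc1`

`Fc1ccc([C:5]#[N+:3][O-:8])cc1.CC[C:9]#[CH:2]>>CC[c:9]1[c:5](-c2ccc(F)cc2)[n:3][o:8][cH:2]1`

The two reactions shown share their class: either one, taken from left to right as drawn, is a 1,3-dipolar cycloaddition of a nitrile oxide to an alkyne.

The single change between the two structures is the group on C9: a trifluoromethyl group in the trifluoromethyl member, an ethyl group in the ethyl member. The left-hand side of each reaction holds two separate molecules. One, the same in both members, is the nitrile oxide: a para-fluorophenyl ring stands on C5, C5 is triply bonded to N3, and N3 is bonded to O8, with a formal positive charge on N3 and a formal negative charge on O8. The other is the alkyne, whose triple bond C9-C2 joins the group-bearing C9 to C2, which carries a hydrogen atom. The right-hand side of each reaction is one molecule with a ring of five atoms, closed in the sequence C5, N3, O8, C2, C9. Two bonds form, the same in both members: C5-C9 and O8-C2. No drawn connection between two atoms breaks. The triple bonds C5-N3 and C9-C2 of the left-hand side appear on the right-hand side as ring bonds, and the formal charges on N3 and O8 are gone. The changed group stands on C9 on both sides, directly on an atom whose bonds change. On the left-hand side that atom is one end of the triple bond C9-C2; on the right-hand side it is a ring carbon, bonded to C2 and, through the new bond C5-C9, to the C5 that bears the para-fluorophenyl ring.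

Right-hand side less left-hand side, taken between the separate, relaxed molecules of the two sides: that is either member's reaction energy; the level B3LYP-D3(BJ)/def2-SVP and the gas phase are common to the four reaction energies; the same structures, optimised at B3LYP-D3(BJ)/def2-SVP, are used for both kinds of energy, and the harmonic frequencies come from that level; lower means more negative or less positive, and a lower member is named only where the two differ by more than 1.0 kcal/mol; in the zero-point-corrected energy each molecule's electronic energy is raised by the zero-point energy of its harmonic vibrations. In electronic energy the trifluoromethyl member shows a reaction energy of -86.0 kcal/mol, the ethyl member one of -78.5 kcal/mol; the trifluoromethyl member's reaction energy is the lower of the two, by 7.5 kcal/mol. The trifluoromethyl member's reaction energy in the zero-point-corrected energy amounts to -81.3 kcal/mol, the ethyl member's to -73.5 kcal/mol, so that the trifluoromethyl member lies 7.8 kcal/mol lower. The difference, the ethyl member's reaction energy less the trifluoromethyl member's, is what a formal exchange would cost or give: the ethyl member's reaction forwards together with the trifluoromethyl member's backwards. As the kind of energy changes, the trifluoromethyl member's reaction energy shifts by +4.7 kcal/mol, the ethyl member's by +5.0 kcal/mol: the difference goes from +7.5 kcal/mol to +7.8 kcal/mol, a change of 0.3 kcal/mol. For this class the count runs over 245 pairs, which draw on 172 reactions: signs aside, the median is 4.8 kcal/mol for a reaction energy's shift and 0.2 kcal/mol for a difference's change, and 0.4 kcal/mol bounds the change in eight pairs out of ten; ranking is possible in electronic energy for 156 pairs: in the zero-point-corrected energy the ranking comes out the same in 152, opposite in none, too close to call in 4; the pairs counted for the class include this pair. Given a further pair from this class, no correction is applied: the difference in electronic energy is taken over in the zero-point-corrected energy, and eight times out of ten that misses by 0.4 kcal/mol or less; in 152 of the 156 ranked pairs the lower member stays the same; for a single reaction energy the median shift is 4.8 kcal/mol: at least twice a difference's 0.2 kcal/mol; the accuracy of the harmonic treatment is not what these counts test. For this pair the rule is off by 0.3 kcal/mol, a miss within the 0.4 kcal/mol that covers eight pairs in ten; and the trifluoromethyl member keeps the lower reaction energy from electronic energy to the zero-point-corrected energy.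

How often such an estimate holds was counted on some computed cases of the class; for further cases it may hold less often.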